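`N#C[C:1]1=[C:9](C#N)[C@H:3]2[CH2:8][CH2:7][C@@H:10]1[CH:2]=[C:5]2c1ccccc1>>N#C[c:1]1[c:9](C#N)[cH:3][c:5](-c2ccccc2)[cH:2][cH:10]1.[CH2:8]=[CH2:7]`

`N#C[C:1]1=[C:9](C#N)[C@@H:3]2[CH2:8][CH2:7][C@H:10]1[CH:2]=[C:5]2c1ccccc1Cl>>N#C[c:1]1[c:9](C#N)[cH:3][c:5](-c2ccccc2Cl)[cH:2][cH:10]1.[CH2:8]=[CH2:7]`

Taken from left to right as drawn, each of the two reactions is a retro-Diels-Alder loss of an alkene from a bicyclooctadiene to an arene.

Both the phenyl member and the 2-chlorophenyl member start from the same bicyclic frame and split off the same two-carbon unit. On the left-hand side stands one molecule, in which the bridgehead carbons C3 and C10 are joined by three bridges: the double bond C1-C9 with a cyano group on each carbon, the double bond C2-C5, and the saturated C7-C8 unit. On the right-hand side stand two molecules: ethene, made of C7 and C8, and an arene whose six-membered ring is made of C1, C9, C3, C5, C2 and C10. Two bonds break, C3-C8 and C10-C7, and no bond forms between atoms that were apart. C7-C8 rises to a double bond. The double bonds C9-C1 and C2-C5 become ring bonds of the arene, as do the single bonds C3-C9, C3-C5, C1-C10 and C10-C2.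

The one group that differs is the aryl group on C5: phenyl in the phenyl member, and in the 2-chlorophenyl member a phenyl ring with chlorine on the carbon next to the one bonded to C5. On the left-hand side C5 belongs to the double bond C2-C5 and is bonded to C3, one of the two atoms whose bond to the C7-C8 unit breaks. C10, the other one, is reached from C5 through C2. On the right-hand side the group sits on C5 of the arene, between C3 and C2 and para to C1.

Reaction energies are ranked with their signs, the more negative being the lower, and not ranked at 1.0 kcal/mol or less apart; the four numbers rest on the structures optimised at B3LYP-D3(BJ)/def2-SVP, on which the harmonic frequencies are computed at the same level; for both members the reaction energy is taken between the separate, relaxed molecules of the two sides, right-hand side less left-hand side; the level B3LYP-D3(BJ)/def2-SVP and the gas phase are common to the four reaction energies; the conditions behind a free energy are an ideal gas at 1 atm for each molecule, and 298.15 K; where one molecule becomes two, vibration is traded for the free motion of a further molecule, and the entropy so gained puts the reaction energy in free energy below the electronic one.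

The phenyl member has a reaction energy of 4.3 kcal/mol in electronic energy, the 2-chlorophenyl member one of 6.1 kcal/mol, so that the phenyl member lies 1.8 kcal/mol lower.

In free energy the phenyl member shows a reaction energy of -12.3 kcal/mol, the 2-chlorophenyl member one of -10.8 kcal/mol; the phenyl member's reaction energy is the lower of the two, by 1.5 kcal/mol.

Subtracting the phenyl member's reaction energy from the 2-chlorophenyl member's gives the energy of a formal exchange: the 2-chlorophenyl member's reaction forwards, the phenyl member's backwards.

On going from electronic energy to free energy the reaction energy of the phenyl member shifts by -16.6 kcal/mol, the one of the 2-chlorophenyl member by -16.9 kcal/mol; the difference between the two changes by 0.3 kcal/mol, from +1.8 kcal/mol to +1.5 kcal/mol.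

In this class, where 74 pairs of 79 reactions are counted, a pair's difference changes by a median of 0.2 kcal/mol, against 16.3 kcal/mol for a reaction energy alone, both as sizes; in eight pairs out of ten the change is 0.7 kcal/mol or less; of 34 pairs with a lower member in electronic energy, that member is still the lower in free energy in 32, the other one in none, and the call is too close in 2; this pair is one of the pairs counted for the class.

Looking ahead to the next pair of this class, take the difference in free energy to be its value in electronic energy: within 0.7 kcal/mol of that value eight times out of ten; in 32 of the 34 ranked pairs the lower member stays the same; for a single reaction energy the median shift is 16.3 kcal/mol: at least twice a difference's 0.2 kcal/mol; agreement between the two settings is counted; the accuracy of the harmonic treatment is a separate matter.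

The rule, applied to this pair, misses by 0.3 kcal/mol, within the 0.7 kcal/mol allowed; in electronic energy as in free energy, the lower reaction energy belongs to the phenyl member.

How often such an estimate holds was counted on some computed cases of the class; for further cases it may hold less often.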